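`COC[CH2:3][NH:2][CH:9]=O`

N2-H3 has to be made and C3-H3 has to be broken in the reaction `COC[CH2:3][NH:2][CH:9]=O>>COC[CH-:3][NH2+:2][CH:9]=O`. This step is classed by the bonds that change in it: a hydrogen-nitrogen bond forms and a carbon-hydrogen bond breaks; the other members are steps that start from one molecule, taken from two public data sets and computed anew, that share this pattern. Membership goes by the changing bonds and by which of them share an atom, not by what else the molecule bears; the largest member has 9 non-hydrogen atoms. The reactant is an open-chain formamide with no formal charge. Its nitrogen N2 has three bonds: to one hydrogen, to the formyl carbon C9 and to the methylene carbon C3. C9 carries a hydrogen and a doubly bonded oxygen. C3 has four bonds: to two hydrogens, one of them H3, to N2, and to a second methylene carbon, which bears the oxygen of a methoxy group. That oxygen lies two bonds from C3. The two reacting atoms are direct neighbours, so H3 shifts between adjacent atoms of the chain, from carbon to nitrogen. The product holds the new N2-H3 bond: N2 now bears two hydrogens beside C3 and C9 and carries a formal positive charge, while C3, with one hydrogen remaining beside N2 and the methylene carbon, carries a formal negative charge. The two formal charges stand on adjacent atoms, and the molecule as a whole is neutral. One level throughout, B3LYP-D3(BJ)/def2-SVP, gas phase, geometries and harmonic frequencies included; in this class one molecule passes through the saddle point; each barrier is taken from the minimum at the reactant end of the path. Zero-point energy is what a molecule's vibrations keep at absolute zero; a barrier takes in its change from starting point to saddle point. This step's barrier: 98.0 kcal/mol in electronic energy, 93.8 kcal/mol with zero-point energy; the correction is -4.2 kcal/mol. 197 of this class's steps give a median correction of -3.7 kcal/mol; their middle four fifths span -4.3 kcal/mol to -3.2 kcal/mol; the step told here lies inside that range. Taking 3.7 kcal/mol off the electronic barrier of each of these steps gave the one with zero-point energy to within 0.6 kcal/mol in at least four cases in five: the margin to keep. For this step the median correction gives 94.3 kcal/mol, the computed barrier 93.8 kcal/mol: a gap of 0.5 kcal/mol, inside the margin.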